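Notes to self on this step: `CO/[CH:6]=[CH:2]/[CH:1]=[CH2:7].FC[CH:3]=[O:8]>>CO[C@H:6]1[CH:2]=[CH:1][CH2:7][O:8][C@H:3]1CF`.

The forecaster's first thought on seeing the structures was that electrons should run from the methoxy-bearing diene into the aldehyde carbonyl. As drawn, from left to right, this step is a hetero-Diels-Alder reaction of a diene with a heterodienophile. Partner A is `[CH2:7]=[CH:1]/[CH:2]=[CH:6]/OC`, which bears C1, C2, C6 and C7, and partner B is `[O:8]=[CH:3]CF`, which bears C3 and O8.

Reading the drawing comes next. The chain of partner A runs C6, C2, C1, C7, with the methoxy group on C6. In partner B, C3 carries the fluoromethyl group and is double-bonded to O8. Two bonds form, C6-C3 and C7-O8, and they close a ring of six atoms. C2-C1 rises to a double bond. C6-C2 and C1-C7 drop to single bonds, and C3-O8 drops to a single bond.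

The forecaster reasoned that the methoxy group on C6 would feed electron density into the diene. It reasoned that the fluoromethyl group next to C3 would make that carbon a good acceptor. The forecaster mistook C6 for the nucleophilic end, which in this diene is the far carbon C7, and concluded that the main orbital interaction would run between C6 and C3. That bond should therefore form first and should be short at the transition state, and C7-O8 should trail it and still be long. The forecaster pictured a lopsided structure with almost zwitterionic character. The forecaster argued that an aldehyde with no Lewis acid would be a weak partner. The lost translational and rotational entropy should add to the free-energy barrier counted from the separated molecules. The forecaster guessed one figure for each of the two lengths and one for the barrier. The forecaster judged that the transition state would be early, since C7-O8 would have hardly started and the diene would have distorted only a little.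

Now the calculation, one item at a time. The saddle point carries a single imaginary frequency of 579i cm-1, and the reacting atoms form a ring of six atoms with the endo shape.

Take the bond between the two carbons. The optimised structure has a C6-C3 distance of 2.05 Å at the transition state. The forecast of 2.05 Å for C6-C3 was exactly right, which counts as a hit. Then comes a C6-C3 distance of 1.55 Å at the product end of the path.

Over at the oxygen, the same structure has a C7-O8 distance of 1.93 Å at the transition state. The forecast of 2.55 Å for C7-O8 was 0.62 Å too long. The ring closes with a C7-O8 distance of 1.42 Å at the product end of the path.

Next question: how far have the bonds come? The charges are IAO charges and the bond orders are of Wiberg's kind, in the IAO basis, at B3LYP-D3(BJ)/def2-SVP. The two forming bonds stand at C6-C3 with a bond order of 0.45 at the transition state and C7-O8 with a bond order of 0.44. Counted as progress, C6-C3 has covered 47% of the way to its product bond order, and C7-O8 has covered 45% of the way to its product bond order. The two forming bonds have made 46% of their change in bond order on average. The blind forecast that the transition state would be early does not hold: the saddle point is central.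

Now the course of the path. The path runs in one stage. Along the path C6-C3 and C7-O8 change together, and at the transition state, C6-C3 and C7-O8 are about equally far along. As a single number, the calculation gives a synchronicity of 0.98 at the transition state. A look at the motion itself comes next. C6-C3 makes up 54% of the stretching of the two forming bonds in the imaginary mode, and C7-O8 makes up 46% of the stretching of the two forming bonds in the imaginary mode.

The old framework deserves a line too. The chain of partner A has C2-C1 with a bond order of 1.46 at the transition state, C6-C2 with a bond order of 1.31 and C1-C7 with a bond order of 1.41. Partner B has C3-O8 with a bond order of 1.37.

Charge moves as well. Partner A has given up 0.23 e of charge at the transition state, and partner B has taken up 0.23 e of charge at the transition state.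

On to energies. Energies are given in free energy (low modes after Grimme, 1 atm) at ωB97M-V/def2-TZVP//B3LYP-D3(BJ)/def2-SVP in the gas phase and a barrier is counted from the separated molecules, unless something else is named. The cost of distorting the two molecules is the place to start. The electronic distortion energy of partner B at B3LYP-D3(BJ)/def2-SVP in the gas phase, 15.9 kcal/mol, is smaller than that of partner A, 29.1 kcal/mol. The 29.1 kcal/mol of electronic energy to distort partner A, the 15.9 kcal/mol of electronic energy to distort partner B and the electronic interaction energy of -25.0 kcal/mol between them add up to the barrier of 20.0 kcal/mol in electronic energy above the separated molecules at B3LYP-D3(BJ)/def2-SVP in the gas phase.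

A note on the medium, for later. Going from the gas phase to the SMD (solvation model based on density) continuum model of toluene at B3LYP-D3(BJ)/def2-SVP, in electronic energy, raises the barrier, counted from the separated molecules, by 1.1 kcal/mol. In the polar case, going from the gas phase to the SMD (solvation model based on density) continuum model of acetonitrile at B3LYP-D3(BJ)/def2-SVP, in electronic energy, raises the barrier, counted from the separated molecules, by 2.0 kcal/mol.

For the step as a whole, the calculation has a reaction energy that comes to -2.3 kcal/mol in free energy (low modes after Grimme, 1 atm) between the separate, relaxed molecules of the two sides at ωB97M-V/def2-TZVP//B3LYP-D3(BJ)/def2-SVP in the gas phase.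

That leaves the climb in free energy. On the geometries optimised at B3LYP-D3(BJ)/def2-SVP, the saddle point's and those of the minima on both sides, the barrier in free energy (low modes after Grimme, 1 atm) above the separated molecules in the gas phase comes to 36.7 kcal/mol at B3LYP-D3(BJ)/def2-SVP, 42.3 kcal/mol at B3LYP-D3(BJ)/def2-TZVP, 34.7 kcal/mol at PBE0-D3(BJ)/def2-SVP, 43.8 kcal/mol at ωB97X-D/6-311+G(d,p) and 43.5 kcal/mol at ωB97M-V/def2-TZVP. The blind forecast of 30.0 kcal/mol for the barrier in free energy (low modes after Grimme, 1 atm) above the separated molecules at ωB97M-V/def2-TZVP//B3LYP-D3(BJ)/def2-SVP in the gas phase was 13.5 kcal/mol too low.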